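Start with the drawing: `C[C:6](=O)[O:3]/[CH:4]=[CH:9]\[C:2](c1ccoc1)=[O:7]>>C[C:6](=O)[O:7]/[C:2](c1ccoc1)=[CH:9]\[CH:4]=[O:3]`. On the left the acetyl group sits on O3, and O3 sits on C4. C4 is double-bonded to C9, C9 is joined to C2, and C2 carries the carbonyl oxygen O7 and a furan ring. On the right the acetyl group sits on O7.

The step drawn here, read from left to right, is a 1,5-shift of an acyl group between the two oxygens of an enol ester of a 1,3-dicarbonyl compound.

Which bonds must change? O7-C6 forms and O3-C6 breaks. C2-C9 rises to a double bond, and so does C4-O3. O7-C2 drops to a single bond, and so does C9-C4. All of this passes through one saddle point.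

How high is that saddle point? Unless something else is named, an energy here is an electronic energy at ωB97M-V/def2-TZVP on geometries from B3LYP-D3(BJ)/def2-SVP in the gas phase and a barrier is counted from the reactant at its lowest located minimum. On that footing the step has a barrier of 16.5 kcal/mol at ωB97M-V/def2-TZVP//B3LYP-D3(BJ)/def2-SVP in the gas phase, in electronic energy, above the reactant at its lowest located minimum.

What becomes of this height once the vibrations enter through the zero-point energy? The step then carries a barrier of 16.0 kcal/mol at ωB97M-V/def2-TZVP//B3LYP-D3(BJ)/def2-SVP in the gas phase, in electronic energy with zero-point energy, above the reactant at its lowest located minimum. At B3LYP-D3(BJ)/def2-SVP in the gas phase, electronic energy with zero-point energy in place of electronic energy moves the barrier, counted from the reactant at its lowest located minimum, by 0.5 kcal/mol: the two values count as about the same.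

What about the enthalpy of activation? It is the heat taken up at constant pressure on the way from the reactant to the saddle point. For this acyl shift the calculation has a barrier of 15.3 kcal/mol at ωB97M-V/def2-TZVP//B3LYP-D3(BJ)/def2-SVP in the gas phase, in enthalpy, above the reactant at its lowest located minimum. At B3LYP-D3(BJ)/def2-SVP in the gas phase, enthalpy in place of electronic energy lowers the barrier, counted from the reactant at its lowest located minimum, by 1.2 kcal/mol.

And free energy? Here the step carries a barrier of 18.1 kcal/mol at ωB97M-V/def2-TZVP//B3LYP-D3(BJ)/def2-SVP in the gas phase, in free energy (harmonic, 1 atm), above the reactant at its lowest located minimum. At B3LYP-D3(BJ)/def2-SVP in the gas phase, free energy (harmonic, 1 atm) in place of electronic energy raises the barrier, counted from the reactant at its lowest located minimum, by 1.6 kcal/mol.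

How do the low modes enter? Their treatment gives the step a barrier of 17.2 kcal/mol at ωB97M-V/def2-TZVP//B3LYP-D3(BJ)/def2-SVP in the gas phase, in free energy (low modes after Grimme, 1 atm), above the reactant at its lowest located minimum.

What does the choice of standard state do? The harmonic treatment now comes to a barrier of 18.1 kcal/mol at ωB97M-V/def2-TZVP//B3LYP-D3(BJ)/def2-SVP in the gas phase, in free energy (harmonic, 1 M), above the reactant at its lowest located minimum. Its counterpart for the low modes stands at a barrier of 17.2 kcal/mol at ωB97M-V/def2-TZVP//B3LYP-D3(BJ)/def2-SVP in the gas phase, in free energy (low modes after Grimme, 1 M), above the reactant at its lowest located minimum.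

From where is the count made? One molecule reacts here, so there are no partners to separate, yet the path has a starting point of its own. Does it begin at the lowest minimum of the reactant? Counted from the end of the path, the step has a barrier of 14.3 kcal/mol at ωB97M-V/def2-TZVP//B3LYP-D3(BJ)/def2-SVP in the gas phase, in electronic energy, above the minimum at the reactant end of the path.

Where does the step lead? The acetyl group now stands on O7, and O3 has become a carbonyl oxygen on C4.

The step has a reaction energy of 0.2 kcal/mol at ωB97M-V/def2-TZVP//B3LYP-D3(BJ)/def2-SVP in the gas phase, in electronic energy, between the minima at the two ends of the path.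

The geometry method shows a reaction energy of -0.8 kcal/mol at B3LYP-D3(BJ)/def2-SVP in the gas phase, in electronic energy, between the minima at the two ends of the path.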